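`O=[S:5]1(=O)[CH2:7][CH:4]=[CH:2][C@H:9]1F`

The bonds to be made and broken lie between the labelled atoms S5, C7, C4, C2 and C9 of this reaction: `O=[S:5]1(=O)[CH2:7][CH:4]=[CH:2][C@H:9]1F>>O=[S:5]=O.F/[CH:9]=[CH:2]/[CH:4]=[CH2:7]`. As drawn, from left to right, this step is a cheletropic loss of sulfur dioxide from a 3-sulfolene to a diene. The reactant, `O=[S:5]1(=O)[CH2:7][CH:4]=[CH:2][C@H:9]1F`, is a five-membered ring of S5, C7, C4, C2 and C9. S5 is the sulfone sulfur: it carries two oxygens by double bonds and has a ring carbon on each side, C7 and C9. C7 is a methylene carbon with two hydrogens. C9 carries one hydrogen and the fluorine, and it is the one stereocentre of the molecule, drawn with a defined configuration. Between these two carbons lies the ring's double bond, C4-C2, and each of its carbons carries one hydrogen. The two ends of the ring therefore differ: one neighbour of the sulfur bears only hydrogens, and the other bears fluorine. Two bonds break, C7-S5 and C9-S5, each of them at the sulfur, and no bond forms between atoms that were apart. C7-C4 rises to a double bond and C2-C9 rises to a double bond, while C4-C2 drops to a single bond. The oxygens stay on S5, which leaves as sulfur dioxide, `O=S=O`, and the fluorine stays on C9. New in the organic product, `[CH2:7]=[CH:4]/[CH:2]=[CH:9]/F`, is an open chain of four carbons with two double bonds: C7 is now a methylene end, and C9 is a doubly bonded carbon bearing fluorine and one hydrogen, drawn with the fluorine and C4 on opposite sides of C2-C9. On geometries from B3LYP-D3(BJ)/def2-SVP throughout: electronic energies in the gas phase, with barriers from the reactant at its lowest located minimum. The barrier of this step: 14.4 kcal/mol at B3LYP/def2-SVP; 14.8 kcal/mol at B3LYP-D3(BJ)/def2-SVP; the move, +0.4 kcal/mol. Its class, 477 steps computed alike, has a median of 0.0 kcal/mol for that change, with eight of ten from -1.0 kcal/mol to +1.1 kcal/mol: this step lies inside that span. Between B3LYP/def2-SVP and B3LYP-D3(BJ)/def2-SVP the class's median move is small, 0.0 kcal/mol: on a next step of this class computed alike it is the allowance that counts: 1.1 kcal/mol around the barrier at B3LYP/def2-SVP with the median added, as in eight of ten or more of these steps. This step's own sum, 14.4 kcal/mol, misses its barrier at B3LYP-D3(BJ)/def2-SVP by 0.4 kcal/mol: within the allowance. On the same geometries the more reliable ωB97M-V/def2-TZVP gives this step a barrier of 29.2 kcal/mol.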